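`CC/[CH:6]=[N+:2](/C)[O-:5].O=[N+]([O-])[C:7]1=[CH:4]CCC1`

Start with the drawing. C7 carries the nitro group and belongs to a five-membered carbon ring. C4, its partner across the double bond, carries one hydrogen and a ring methylene. On the other molecule, C6 bears an ethyl group and a hydrogen and is double-bonded to N2. N2 carries a methyl group and a formal positive charge, and O5 on N2 carries the formal negative charge.

The reaction as drawn: `CC/[CH:6]=[N+:2](/C)[O-:5].O=[N+]([O-])[C:7]1=[CH:4]CCC1>>CC[C@H:6]1[N:2](C)[O:5][C@@:7]2([N+](=O)[O-])CCC[C@@H:4]12`.

As drawn, from left to right, this step is a 1,3-dipolar cycloaddition of a nitrone to an alkene.

The group on the reacting carbon of the ring sits under the dipole's middle atom, and the ring that holds the reacting double bond points away from that atom.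

Reading the drawing, C6-C4 and O5-C7 form, C6-N2 drops to a single bond, and C4-C7 drops to a single bond. A new five-membered ring closes through C6, N2, O5, C7 and C4.

How hard should this be? The forecaster reasoned that the nitro group should lower the empty orbital of the alkene and help the nitrone add. It reasoned that the quaternary centre forming at C7 should work against that help. It also expected some cost from fusing the new ring onto the cyclopentane ring. For the energy of the whole step, the forecaster reasoned that trading two pi bonds for two sigma bonds should make the step exothermic. It also expected the nitro group to lose its conjugation with the alkene and the nitrone to lose its delocalization.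

Convention for these notes: the setting, unless another is named: electronic energy, ωB97M-V/def2-TZVP//B3LYP-D3(BJ)/def2-SVP, the gas phase, with a barrier measured from the separated molecules.

For the saddle point the calculation gives a 12.0 kcal/mol barrier at ωB97M-V/def2-TZVP//B3LYP-D3(BJ)/def2-SVP in the gas phase, in electronic energy, above the separated molecules. On the height of this saddle point, the blind forecast of 14.0 kcal/mol for the barrier in electronic energy above the separated molecules at ωB97M-V/def2-TZVP//B3LYP-D3(BJ)/def2-SVP in the gas phase was 2.0 kcal/mol too high, which counts as a hit.

Now the kinds of energy, one at a time. Next comes a 13.5 kcal/mol barrier at ωB97M-V/def2-TZVP//B3LYP-D3(BJ)/def2-SVP in the gas phase, in electronic energy with zero-point energy, above the separated molecules.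

The enthalpy of activation is the difference in enthalpy between the saddle point and the starting molecules, so it takes in the zero-point energy, the thermal energy and the pressure-volume term.

For that quantity the calculation has a 12.8 kcal/mol barrier at ωB97M-V/def2-TZVP//B3LYP-D3(BJ)/def2-SVP in the gas phase, in enthalpy, above the separated molecules. Harmonic free energy comes to a 27.5 kcal/mol barrier at ωB97M-V/def2-TZVP//B3LYP-D3(BJ)/def2-SVP in the gas phase, in free energy (harmonic, 1 atm), above the separated molecules. Taking the low modes after Grimme gives a 27.8 kcal/mol barrier at ωB97M-V/def2-TZVP//B3LYP-D3(BJ)/def2-SVP in the gas phase, in free energy (low modes after Grimme, 1 atm), above the separated molecules. With the standard state changed, harmonic free energy comes to a 25.6 kcal/mol barrier at ωB97M-V/def2-TZVP//B3LYP-D3(BJ)/def2-SVP in the gas phase, in free energy (harmonic, 1 M), above the separated molecules. The Grimme treatment at that standard state stands at a 25.9 kcal/mol barrier at ωB97M-V/def2-TZVP//B3LYP-D3(BJ)/def2-SVP in the gas phase, in free energy (low modes after Grimme, 1 M), above the separated molecules.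

All of that counts from the separated molecules. The other starting point is the complex that the two molecules form. From there the calculation has a 21.1 kcal/mol barrier at ωB97M-V/def2-TZVP//B3LYP-D3(BJ)/def2-SVP in the gas phase, in electronic energy, above the complex of the two partners. Free energy from that zero comes to a 23.7 kcal/mol barrier at ωB97M-V/def2-TZVP//B3LYP-D3(BJ)/def2-SVP in the gas phase, in free energy (low modes after Grimme, 1 atm), above the complex of the two partners.

How far apart do the two zeros lie? Counted from the complex of the two partners the barrier in electronic energy at B3LYP-D3(BJ)/def2-SVP in the gas phase is 12.2 kcal/mol higher than counted from the separated molecules. One caution: in a basis of this size each partner borrows the other's basis functions once the two are close, which lowers the complex and the transition state by a few kcal/mol against the separated molecules (basis-set superposition).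

Last, where the step leads: the product `CC[C@@H]1[C@@H]2CCC[C@]2([N+](=O)[O-])ON1C`.

The path ends with a -21.0 kcal/mol reaction energy at B3LYP-D3(BJ)/def2-SVP in the gas phase, in electronic energy, between the minima at the two ends of the path.

The same path has a -27.8 kcal/mol reaction energy at ωB97M-V/def2-TZVP//B3LYP-D3(BJ)/def2-SVP in the gas phase, in electronic energy, between the minima at the two ends of the path.

The step also has a -37.5 kcal/mol reaction energy at ωB97M-V/def2-TZVP//B3LYP-D3(BJ)/def2-SVP in the gas phase, in electronic energy, between the separate, relaxed molecules of the two sides.

The blind forecast of -28.0 kcal/mol for the reaction energy in electronic energy between the separate, relaxed molecules of the two sides at ωB97M-V/def2-TZVP//B3LYP-D3(BJ)/def2-SVP in the gas phase was 9.5 kcal/mol too high.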